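Which bonds have to be made and broken, and between which labelled atoms, in `N#CC[N:7]=[N+:9]=[N-:4].CO[C:5](C)=[CH2:1]>>CO[C@:5]1(C)[N:7](CC#N)[N:9]=[N:4][CH2:1]1`?

The step drawn here, read from left to right, is a 1,3-dipolar cycloaddition of an azide to an alkene.

Two bonds have to be made: N7-C5 and N4-C1. No bond has to be lost outright, but two drawn double bonds change: N7-N9 drops to a single bond, and C5-C1 drops to a single bond.

On the left stands the azide, a chain of three nitrogens in the order N7, N9, N4. It is drawn with a formal positive charge on N9 and a formal negative charge on N4. N7, at one end of that chain, carries a cyanomethyl group, a methylene linked to a cyano group.

The other molecule on the left is the alkene, with its double bond between C5 and C1. C1 is a methylene end with two hydrogens, and C5 carries a methoxy group and a methyl group. The drawing pairs the ends in one way: the nitrogen with the cyanomethyl group goes to the carbon with the methoxy and methyl groups, and the bare nitrogen end goes to the methylene end.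

On the right stands one molecule, a five-membered ring running C5, N7, N9, N4, C1. It has no formal charges, and C5 is drawn as a stereocentre with one given configuration.

Throughout this class two molecules become one; both reaction energies are differences between the separate, relaxed molecules of the two sides, product side less reactant side; the geometries, the harmonic frequencies and the energies all come from one level, B3LYP-D3(BJ)/def2-SVP in the gas phase. The electronic reaction energy of this step, -30.1 kcal/mol, becomes -26.3 kcal/mol with zero-point energy: the correction amounts to +3.8 kcal/mol. Zero-point energy is what vibrations hold even at absolute zero; two molecules end as one, so free motion has turned into further vibrations, and the product side holds more zero-point energy. Over all 22,029 computed steps in which two molecules become one, whatever their class, none larger than 28 non-hydrogen atoms, the median correction is +4.5 kcal/mol, four in five from +3.4 kcal/mol to +5.6 kcal/mol; a step of an unknown class can go by this: add 4.5 kcal/mol to its electronic reaction energy, give or take 1.1 kcal/mol. That margin comes from the classes counted, most of them cycloadditions, and holds less often outside them. Counting this class alone, 636 steps give a median correction of +4.0 kcal/mol, four in five between +3.6 kcal/mol and +4.5 kcal/mol; the step told here stands inside that range. On a further step of the class the estimate of the reaction energy with zero-point energy is its electronic reaction energy plus 4.0 kcal/mol, give or take 0.5 kcal/mol, that range's farthest reach from its median; the two margins come from how far the corrections scatter; the error of the level itself is in neither. This step by the coarser rule: -25.6 kcal/mol, against -26.3 kcal/mol from the calculation, a gap of 0.7 kcal/mol, inside that rule's margin of 1.1 kcal/mol. The class's rule on this step: -30.1 kcal/mol plus 4.0 kcal/mol gives -26.1 kcal/mol, 0.2 kcal/mol from the computed -26.3 kcal/mol, inside the class's margin of 0.5 kcal/mol; here the class's rule comes nearer.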